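The question: in the step `Brc1ccc([CH2:5][OH:3])cc1.C[C:8](C(F)(F)F)=[O:4]>>Brc1ccc([CH:5]=[O:3])cc1.C[C@@H:8](C(F)(F)F)[OH:4]`, which bonds change between which named atoms, and what stands at the reacting atoms? Four bonds are to be made and broken: H5-C8 forms, H3-O4 forms, H5-C5 breaks and O3-H3 breaks. As drawn, from left to right, this step is an uncatalysed transfer of two hydrogens from an alcohol to a carbonyl group. The alcohol on the left, `[OH:3][CH2:5]c1ccc(Br)cc1`, is a benzene ring with a bromine atom para to the methylene carbon C5. That carbon carries the ring, O3, H5 and one further hydrogen, and O3 carries H3. The partner, `C[C:8](=[O:4])C(F)(F)F`, is a ketone. Its carbonyl carbon C8 carries a methyl group and the trifluoromethyl group and is joined to O4 by a double bond, and O4 bears no hydrogen on this side of the arrow. C5-O3 rises to a double bond. C8-O4 drops to a single bond. On the right stands the aldehyde `[O:3]=[CH:5]c1ccc(Br)cc1`, in which O3 carries no hydrogen and C5 bears a single hydrogen. Beside it stands the alcohol `C[C@H:8]([OH:4])C(F)(F)F`, in which C8 bears the former H5 and O4 bears the former H3. With H5, O4, the methyl group and the trifluoromethyl group, C8 has four different substituents and is a stereocentre, drawn in one configuration. The zero of every barrier is the separated molecules; one level serves throughout, B3LYP-D3(BJ)/def2-SVP, and the energies are electronic; the geometries are those optimised in the gas phase, and a solvent model enters by single-point energies on them. For this step a barrier of 14.3 kcal/mol in the gas phase stands beside one of 16.5 kcal/mol in a conductor-like polarizable continuum model of acetonitrile: the change of medium shifts the barrier by +2.2 kcal/mol. Among the steps counted for the class, 249 in all, the median of the shifts is +2.4 kcal/mol, and +1.7 kcal/mol to +3.0 kcal/mol is the span of eight in ten; this step, itself counted, lies within that span. When a further step of the class is taken up, the barrier in the conductor-like model of acetonitrile is estimated as the one in the gas phase plus 2.4 kcal/mol, the margin being 0.7 kcal/mol, the farthest that the span runs from its median; the margin is as wide as the shift scatters in the class and says nothing of a model's accuracy. Taking this step as the case, 14.3 kcal/mol plus 2.4 kcal/mol is 16.7 kcal/mol; the calculation in the conductor-like model of acetonitrile gives 16.5 kcal/mol, a distance of 0.2 kcal/mol, inside the margin; without the 2.4 kcal/mol of the rule the gap is 2.2 kcal/mol. B3LYP-D3(BJ)/def2-SVP puts this step's gas-phase barrier too low: on the same geometries ωB97M-V/def2-TZVP gives 24.7 kcal/mol.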